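`C/[C:3](C1OCCO1)=[S+:8]\[O-:1].FC(F)(F)[C:7]#[CH:9]>>C[C@@:3]1(C2OCCO2)[S:8][O:1][CH:9]=[C:7]1C(F)(F)F`

`C/[C:3](c1ccc(C#N)cc1)=[S+:8]\[O-:1].FC(F)(F)[C:7]#[CH:9]>>C[C@:3]1(c2ccc(C#N)cc2)[S:8][O:1][CH:9]=[C:7]1C(F)(F)F`

As drawn, from left to right, either reaction is a 1,3-dipolar cycloaddition of a sulfine (a thiocarbonyl oxide) to an alkyne.

Same in both reactions: the alkyne and the core of the sulfine. The alkyne is terminal, its triple bond running between C7, which carries a trifluoromethyl group, and C9, which carries a hydrogen. The sulfine has a double bond between C3 and S8, with O1 attached to S8; S8 holds the formal plus charge and O1 the formal minus charge. C3 also carries a methyl group.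

The bond changes are the same for the 1,3-dioxolan-2-yl member and the 4-cyanophenyl member. Two bonds form: C3-C7 forms, and O1-C9 forms. C3-S8 drops to a single bond, and C7-C9 drops to a double bond. No bond is drawn as breaking.

The changed group is the remaining substituent on C3. In the 1,3-dioxolan-2-yl member it is a saturated ring of five atoms, two oxygens and three carbons, bonded to C3 through the carbon between the oxygens. In the 4-cyanophenyl member it is a benzene ring bonded to C3, with a cyano group on the ring carbon opposite that attachment. Either way, the group sits directly on C3, an atom that gains a bond.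

Each product is an uncharged ring of five atoms, running C3, S8, O1, C9, C7 and back to C3, with the double bond between C7 and C9.

Either member's barrier starts from the separated molecules; each structure is the one optimised at B3LYP-D3(BJ)/def2-SVP, whatever the level of its energy; gaps of 1.0 kcal/mol or less are left uncalled; all barriers here are electronic energies in the gas phase.

The 1,3-dioxolan-2-yl member's barrier stands at 8.7 kcal/mol and the 4-cyanophenyl member's at 7.1 kcal/mol at B3LYP-D3(BJ)/def2-SVP: the two lie 1.6 kcal/mol apart, and the 4-cyanophenyl member has the lower barrier.

At B3LYP-D3(BJ)/def2-TZVP the calculation gives 18.7 kcal/mol for the 1,3-dioxolan-2-yl member and 16.6 kcal/mol for the 4-cyanophenyl member; between the two lies a gap of 2.1 kcal/mol, the 4-cyanophenyl member being the lower.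

With the change of level the 1,3-dioxolan-2-yl member's barrier moves by +10.0 kcal/mol and the 4-cyanophenyl member's by +9.5 kcal/mol; the 4-cyanophenyl member's barrier less the 1,3-dioxolan-2-yl member's makes a gap of -1.6 kcal/mol before the change and of -2.1 kcal/mol after, a move of 0.5 kcal/mol.

With 562 pairs of 457 reactions of this class counted, the median size of a barrier's move is 8.1 kcal/mol, that of a gap's move 0.6 kcal/mol; 1.0 kcal/mol or less holds for eight of ten gaps; among the 276 pairs with a called gap at B3LYP-D3(BJ)/def2-SVP the order is the same at B3LYP-D3(BJ)/def2-TZVP for 217, the other way round for none and too close to call for 59; this pair is among those counted.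

If a further pair of this class is in question, the estimate of the gap at B3LYP-D3(BJ)/def2-TZVP is the gap at B3LYP-D3(BJ)/def2-SVP, to within 1.0 kcal/mol in eight cases of ten; the barriers themselves move at least twice as far: 8.1 kcal/mol in the median against 0.6 kcal/mol; these numbers leave aside how near either level comes to the truth.

For this pair the gap's move is 0.5 kcal/mol: within the 1.0 kcal/mol of eight in ten; the 4-cyanophenyl member has the lower barrier at B3LYP-D3(BJ)/def2-SVP and at B3LYP-D3(BJ)/def2-TZVP alike: the order holds.

How often such an estimate holds was counted on some computed cases of the class; for further cases it may hold less often.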